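In `O=[c:3]1[o:5][n:4][c:7](-[c:8]2ccccc2C(F)(F)F)[o:2]1>>O=[C:3]=[O:5].FC(F)(F)c1cccc[c:8]1[N:4]=[C:7]=[O:2]` one bond forms, C8-N4, and three break, C8-C7, N4-O5 and C3-O2. C7-O2 rises to a double bond. O5-C3 rises to a double bond. The reactant holds a five-membered ring of two carbons, two oxygens and one nitrogen, and an aryl group stands on one of those carbons. C8 of that aryl group moves from C7 to N4, and the trifluoromethyl group stays on the ring carbon next to C8. C3 departs as carbon dioxide with O5 and its carbonyl oxygen. The step drawn here, read from left to right, is a loss of carbon dioxide from a dioxazolone to an isocyanate (the Lossen type).

How high is the saddle point of this step? What follows is electronic energy at ωB97M-V/def2-TZVP on geometries from B3LYP-D3(BJ)/def2-SVP in the gas phase wherever nothing else is named, with each barrier counted from the reactant at its lowest located minimum. On that footing the calculation finds a barrier of 42.5 kcal/mol in electronic energy above the reactant at its lowest located minimum at ωB97M-V/def2-TZVP//B3LYP-D3(BJ)/def2-SVP in the gas phase.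

Does that figure stay put when the bare electronic energy gives way to other kinds of energy? Take them one at a time. With zero-point energy, the step shows a barrier of 39.2 kcal/mol in electronic energy with zero-point energy above the reactant at its lowest located minimum at ωB97M-V/def2-TZVP//B3LYP-D3(BJ)/def2-SVP in the gas phase. The next kind is enthalpy, and there the calculation places a barrier of 40.0 kcal/mol in enthalpy above the reactant at its lowest located minimum at ωB97M-V/def2-TZVP//B3LYP-D3(BJ)/def2-SVP in the gas phase. Free energy comes next, with a barrier of 37.9 kcal/mol in free energy (harmonic, 1 atm) above the reactant at its lowest located minimum at ωB97M-V/def2-TZVP//B3LYP-D3(BJ)/def2-SVP in the gas phase. Taken alone as a correction, going from electronic energy to free energy (harmonic, 1 atm) at B3LYP-D3(BJ)/def2-SVP in the gas phase lowers the barrier, counted from the reactant at its lowest located minimum, by 4.6 kcal/mol.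

What becomes of the softest vibrations? Treating low modes after Grimme gives each vibration an entropy between that of a harmonic oscillator and that of a free rotor, the softer the vibration the closer to the rotor, while zero-point energy and enthalpy stay harmonic. Under that treatment the step shows a barrier of 38.3 kcal/mol in free energy (low modes after Grimme, 1 atm) above the reactant at its lowest located minimum at ωB97M-V/def2-TZVP//B3LYP-D3(BJ)/def2-SVP in the gas phase.

What does the standard state do? Moving it for the harmonic free energy gives a barrier of 37.9 kcal/mol in free energy (harmonic, 1 M) above the reactant at its lowest located minimum at ωB97M-V/def2-TZVP//B3LYP-D3(BJ)/def2-SVP in the gas phase. Moving it for the low-mode free energy gives a barrier of 38.3 kcal/mol in free energy (low modes after Grimme, 1 M) above the reactant at its lowest located minimum at ωB97M-V/def2-TZVP//B3LYP-D3(BJ)/def2-SVP in the gas phase.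

From where is each of these barriers counted? The zero up to here is the one named at the outset. The minimum at the reactant end of the path is a starting point of its own. The step also shows a barrier of 41.2 kcal/mol in electronic energy above the minimum at the reactant end of the path at ωB97M-V/def2-TZVP//B3LYP-D3(BJ)/def2-SVP in the gas phase.

Where does the step lead? The step has a reaction energy in electronic energy between the minima at the two ends of the path at ωB97M-V/def2-TZVP//B3LYP-D3(BJ)/def2-SVP in the gas phase that comes to -46.6 kcal/mol. The calculation also holds a reaction energy in electronic energy between the minima at the two ends of the path at B3LYP-D3(BJ)/def2-SVP in the gas phase that comes to -51.5 kcal/mol.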